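`COC(=O)[N:2]=[N+:3]=[N-:9].C1CC([CH:1]=[CH2:5])C1`

Notes to self on the azide and the alkene with the cyclobutane ring. Start with what sits on the reacting atoms. The azide is a chain of three nitrogens: N2 carries the methoxycarbonyl group, N3 in the middle has the formal plus charge, and N9 at the end has the formal minus charge and carries no other group. On the alkene, C1 carries the cyclobutane ring and one hydrogen, while C5 is a bare methylene end. The whole step as drawn: `COC(=O)[N:2]=[N+:3]=[N-:9].C1CC([CH:1]=[CH2:5])C1>>COC(=O)[N:2]1[N:3]=[N:9][C@H:1](C2CCC2)[CH2:5]1`.

As drawn, from left to right, this step is a 1,3-dipolar cycloaddition of an azide to an alkene.

For the bonds from here on, by bond order is meant the Wiberg bond order in the IAO basis. Reading the drawing, two bonds form: N2-C5 and N9-C1. The nitrogen with the methoxycarbonyl group ends up on the methylene end, and the terminal nitrogen on the carbon with the cyclobutane ring. The drawn product has a ring of five atoms: N2, N3, N9, C1 and C5. In that drawing N2-N3 drops to a single bond, and C5-C1 drops to a single bond. The methoxycarbonyl group stays on N2, and the cyclobutane ring, four carbons, stays on C1, which is a stereocentre in the product as drawn.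

Open for now: where the transition state sits on the path, how high it stands, and how far the new bonds have come there. For the energies from here on, the level is B3LYP-D3(BJ)/def2-SVP in the gas phase and the energies are given in electronic energy, unless something else is named; a barrier is counted from the complex of the two partners.

Where does the transition state lie? The transition state comes at 46% of the stretch of the path in which the bonds change. The atoms to look at there are N2 with C5 and N9 with C1. 46% into the stretch of the path in which the bonds change, the electronic energy at B3LYP-D3(BJ)/def2-SVP in the gas phase stands at 20.1 kcal/mol above the complex of the two partners; N2-C5 is 2.16 Å long (bond order 0.31), N9-C1 is 2.16 Å long (0.35).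

How high is the climb to it? The climb comes out as a barrier of 20.1 kcal/mol in electronic energy above the complex of the two partners at B3LYP-D3(BJ)/def2-SVP in the gas phase. Beside it stands a barrier of 25.2 kcal/mol in electronic energy above the complex of the two partners at ωB97M-V/def2-TZVP//B3LYP-D3(BJ)/def2-SVP in the gas phase.

How far have the two forming bonds come at the transition state? The two forming bonds have made 34% of their change in bond order at the transition state, on average: by that measure (under 40% early, over 60% late) it is early; where it lies on the way, in per cent of the stretch, is another measure.

The path runs in one stage.

The atoms to watch on the other side of the saddle point stay the same pairs, N2 with C5 and N9 with C1. 97% into the stretch of the path in which the bonds change, the electronic energy at B3LYP-D3(BJ)/def2-SVP in the gas phase stands at 10.3 kcal/mol below the complex of the two partners; N2-C5 is 1.61 Å long (bond order 0.89), N9-C1 is 1.58 Å long (0.92).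

The point at 97% of that stretch is not the path's end: its energy stands 12.4 kcal/mol above the minimum at the product end of the path. The calculation gives a reaction energy of -22.7 kcal/mol in electronic energy between the minima at the two ends of the path at B3LYP-D3(BJ)/def2-SVP in the gas phase.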